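`COc1ccccc1[C:4]1=[C:9](C#N)[C@H:6]2O[C@@H:3]1[CH:5]=[CH:2]2>>COc1ccccc1[C:4]#[C:9]C#N.o1[cH:6][cH:2][cH:5][cH:3]1`

`CC(=O)N(C)[C:4]1=[C:9](C#N)[C@H:6]2O[C@@H:3]1[CH:5]=[CH:2]2>>CC(=O)N(C)[C:4]#[C:9]C#N.o1[cH:6][cH:2][cH:5][cH:3]1`

As drawn, from left to right, either reaction is a retro-Diels-Alder loss of an alkyne from a 7-oxanorbornadiene to a furan.

Common to the 2-methoxyphenyl member and the acetyl(methyl)amino member is a bicyclic core in which one oxygen atom bridges C3 and C6. C3 is also bonded to C4 and C5, and C6 to C9 and C2. C4-C9 and C2-C5 are drawn as double bonds, and C9 carries a cyano group. Two bonds break in each reaction, C6-C9 and C3-C4, and none forms between atoms that were unbonded in the reactant. C2-C5 drops to a single bond. C6-C2 and C5-C3 are drawn as double bonds in the furan ring, which consists of the bridging oxygen with C3, C5, C2 and C6. C4-C9 is drawn as a triple bond in the alkyne.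

The one group that differs sits directly on a reacting atom: C4, an end of the breaking bond C3-C4. In the 2-methoxyphenyl member, C4 bears a benzene ring, attached through one ring carbon, with a methoxy group on the neighbouring ring position. In the acetyl(methyl)amino member, C4 bears a nitrogen atom that carries a methyl group and an acetyl group. Each reaction gives furan and an alkyne, with the varied group on the C4 end of that alkyne and the cyano group on its C9 end.

The geometries come from the gas phase for both media; two barriers that lie 1.0 kcal/mol or less apart count as too close to call; the numbers compared are electronic energies at B3LYP-D3(BJ)/def2-SVP; either member's barrier starts from the reactant at its lowest located minimum. The 2-methoxyphenyl member comes to a barrier of 33.4 kcal/mol in the gas phase, the acetyl(methyl)amino member to one of 35.1 kcal/mol: the 2-methoxyphenyl member has the lower barrier, by 1.7 kcal/mol. In a conductor-like polarizable continuum model of toluene the calculation gives 33.2 kcal/mol for the 2-methoxyphenyl member and 34.9 kcal/mol for the acetyl(methyl)amino member; the gap is 1.7 kcal/mol, and the lower barrier is the 2-methoxyphenyl member's. The barriers move by -0.2 kcal/mol for the 2-methoxyphenyl member and by -0.2 kcal/mol for the acetyl(methyl)amino member between the gas phase and the conductor-like model of toluene; the gap, the acetyl(methyl)amino member's barrier less the 2-methoxyphenyl member's, stays at +1.7 kcal/mol: unchanged to the tenth. Over 202 counted pairs, made of 157 reactions of this class, by size, the median move is 0.1 kcal/mol for a barrier and 0.1 kcal/mol for a gap, and eight gaps of ten move by 0.2 kcal/mol or less; the order that is called in the gas phase, in 95 pairs, stands in the conductor-like model of toluene in 93, is turned round in none and is too close to call in 2; this pair is one of those counted. Where a further pair of the class comes in, the gap in the conductor-like model of toluene is usually found within 0.2 kcal/mol of the gap in the gas phase; a barrier's own median move, 0.1 kcal/mol, does not exceed a gap's 0.1 kcal/mol; how true the continuum model is lies outside these numbers. Worked on this pair: a move of 0.0 kcal/mol, within the allowance of 0.2 kcal/mol; and the order stands: the lower barrier is the 2-methoxyphenyl member's in the gas phase and in the conductor-like model of toluene.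

How often such an estimate holds was counted on some computed cases of the class; for further cases it may hold less often.

The gas-phase barriers are better taken from ωB97M-V/def2-TZVP, which on the same geometries gives 40.5 kcal/mol for the 2-methoxyphenyl member and 42.8 kcal/mol for the acetyl(methyl)amino member.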